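Four bonds in `C1CC[S:1]C1.Fc1cc(F)cc([C:6](=[O:8])[O:9][OH:2])c1>>C1CC[S:1](=[O:2])C1.Fc1cc(F)cc([C:6]([OH:8])=[O:9])c1`: I have to make S1-O2 and H2-O8, and I have to break O2-H2 and O2-O9. The step drawn here, read from left to right, is an oxidation of a sulfide or thiophene at sulfur by a peracid.

I read the drawing now. The left partner is a ring of five atoms, four carbons and one sulfur. That sulfur is S1. It carries two ring carbons and nothing else. The right partner has a benzene ring with two fluorines on it. That ring carries C6. C6 has a double bond to O8 and a single bond to O9. O9 is bonded to O2, and O2 carries H2. So the chain runs C6, O9, O2, H2. Three of the four bonds touch O2. Two of the four touch H2. O2 ends on S1, in `[O:2]=[S:1]1CCCC1`. H2 ends on O8, in `O=C(O)c1cc(F)cc(F)c1`.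

I fix my terms. The level is B3LYP-D3(BJ)/def2-SVP in the gas phase and the energies are given in electronic energy, unless something else is named; a barrier is counted from the complex of the two partners. By bond order is meant the Wiberg bond order in the IAO basis, by charge the IAO charge. As drawn, O9-C6 rises to a double bond and C6-O8 drops to a single bond. Three things are open for me: the height of the barrier, the place of the transition state, and the order in which the four bonds change.

I go along the path now. I read S1-O2 and O2-H2 as my main pair, with H2-O8 and O2-O9 beside them. At 3% of the stretch of the path in which the bonds change the electronic energy at B3LYP-D3(BJ)/def2-SVP in the gas phase is 7.7 kcal/mol above the complex of the two partners, with S1-O2 at 2.55 Å (bond order 0.10), H2-O8 at 1.81 Å (0.08), O2-H2 at 0.99 Å (0.76), O2-O9 at 1.49 Å (0.88).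

Where does the transition state lie? The transition state comes at 33% of the stretch of the path in which the bonds change. Judged by how far the bond changes have come, the transition state is early. How high is it? The calculation gives a barrier in electronic energy above the complex of the two partners at B3LYP-D3(BJ)/def2-SVP in the gas phase that comes to 11.7 kcal/mol. Beside it stands a barrier in electronic energy above the complex of the two partners at ωB97M-V/def2-TZVP//B3LYP-D3(BJ)/def2-SVP in the gas phase that comes to 17.6 kcal/mol.

I stay with O2 for the moment. Which of its bonds has come further at the transition state, O2-O9 or O2-H2? At the transition state, O2-H2 is less advanced than O2-O9. S1-O2 gets the same test against O2-H2. S1-O2 is further along than O2-H2 at the transition state.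

The path runs in one stage. Now I want the sequence over the whole stretch, and I begin with O2-O9 and O2-H2. Do the bonds change together or one after the other? Along the path O2-H2 lags behind O2-O9. S1-O2 and O2-H2 are the next pair I read. Along the path S1-O2 changes before O2-H2. My last pair is the one at H2. Along the path H2-O8 and O2-H2 change together.

I read S1-O2 and O2-O9 once more, further along. At 73% of the stretch of the path in which the bonds change the electronic energy at B3LYP-D3(BJ)/def2-SVP in the gas phase is 2.8 kcal/mol above the complex of the two partners, with S1-O2 at 1.78 Å (bond order 0.85), H2-O8 at 1.63 Å (0.20), O2-H2 at 1.06 Å (0.65), O2-O9 at 2.17 Å (0.13). The point at 73% of that stretch is not the path's end: its energy stands 46.1 kcal/mol above the minimum at the product end of the path. In the calculation the step has a reaction energy in electronic energy between the minima at the two ends of the path at B3LYP-D3(BJ)/def2-SVP in the gas phase that comes to -43.3 kcal/mol. Oxidised sulfur needs a larger basis than def2-SVP. B3LYP-D3(BJ)/def2-SVP puts this step's reaction energy too high: on the same geometries ωB97M-V/def2-TZVP gives -54.6 kcal/mol.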